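`COc1ccc([C:4]2=[CH:5][C:7](=O)[C@@H:2]2F)cc1`

One ring bond has to be broken and three others change their order: C7-C2 breaks, C7-C5 rises to a double bond, C4-C2 rises to a double bond, and C5-C4 drops to a single bond. No bond forms between atoms that were apart in the reactant, and the whole change is written `COc1ccc([C:4]2=[CH:5][C:7](=O)[C@@H:2]2F)cc1>>COc1ccc(/[C:4]([CH:5]=[C:7]=O)=[CH:2]/F)cc1`. One molecule goes in and one comes out, with the same atoms in both.

The reactant, `COc1ccc(C2=CC(=O)[C@@H]2F)cc1`, is a cyclic enone built on a four-membered all-carbon ring, with one double bond in the ring and one ketone group on it. With its labels it reads `COc1ccc([C:4]2=[CH:5][C:7](=O)[C@@H:2]2F)cc1`. C7 is the ketone carbon and carries the oxygen. Its ring neighbours are C5 and C2. C5 bears one hydrogen and links C7 to C4. C4 carries the para-methoxyphenyl group, so the aromatic ring stands directly on a reacting atom, and the methoxy group sits opposite that point of attachment. C2 closes the ring between C4 and C7; it bears one fluorine and one hydrogen and is the stereocentre of the reactant.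

The product, `COc1ccc(/[C:4]([CH:5]=[C:7]=O)=[CH:2]/F)cc1`, is an open-chain ketene, and the four carbons now run as a chain from C2 through C4 and C5 to C7. C7 keeps its oxygen and forms the ketene end of the chain, and C5 keeps its hydrogen next to it. C4 keeps the para-methoxyphenyl group and is now an alkene carbon with three carbon neighbours. C2 keeps both the fluorine and the hydrogen and has become the far alkene end, a stereocentre no longer.

A card of this reaction's class is counted over 59 reactions that we have computed ourselves, each with a path that joins its two ends; each is, as drawn, an electrocyclic ring opening of a cyclobutenone to a vinylketene; all of them are computed here along the path that forms the new stereogenic double bond in the (E) form, and have an aryl or hetaryl group as their varied group. At ωB97M-V/def2-TZVP//B3LYP-D3(BJ)/def2-SVP in the gas phase, all energies are electronic; a barrier counts from the minimum at the reactant end of the path. The card's barriers have a median of 29.2 kcal/mol; eight of ten lie between 24.1 kcal/mol and 37.2 kcal/mol. As an estimate for a member left out, the median of the others has a mean absolute error of 4.5 kcal/mol; for 20% of the members it lies within two kcal/mol. Left out in its turn, this reaction is given 29.1 kcal/mol. The barrier from the calculation itself is 37.1 kcal/mol. Against the card's middle eight tenths this barrier lies at the span's upper edge. The estimate is 8.0 kcal/mol too low; this miss is larger than the card's mean error, 4.5 kcal/mol. At the saddle point, C7-C2 measures 2.11 Å to 2.17 Å in eight of ten of the card's reactions, 2.13 Å by the card's estimate and 2.12 Å in the calculation. Judged by how far the bond changes have come, the transition state is central.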